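`c1cc([C+]([CH:3]=[CH2:1])[CH:5]=[CH2:9])co1>>c1cc(C2=[CH:5][CH2:9][CH2:1][CH+:3]2)co1`

`Fc1c(F)c(F)c([C+]([CH:3]=[CH2:1])[CH:5]=[CH2:9])c(F)c1F>>Fc1c(F)c(F)c(C2=[CH:5][CH2:9][CH2:1][CH+:3]2)c(F)c1F`

The pair shown is made of two reactions of a single class: each time, from left to right as drawn, a 4 pi electrocyclic ring closure of a pentadienyl cation.

Same in both reactions: the left-hand side is one open-chain cation, built on a central carbon that has the formal positive charge and three substituents. Two of these are vinyl groups. In one, C3 is bonded to the central carbon and C1 is the methylene end; in the other, C5 is bonded to the central carbon and C9 is the methylene end. The right-hand side is again one cation, now with a five-membered ring of carbons: the central carbon, C5, C9, C1 and C3.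

The new bond, in both members, is C1-C9. C1-C3 drops to a single bond, and C5-C9 drops to a single bond. The bond between the central carbon and C5, single on the left, is drawn double on the right. The formal positive charge stands on the central carbon on the left and on C3 on the right.

The one group changed is the substituent on the central carbon: a 3-furyl ring in the 3-furyl member, a pentafluorophenyl ring in the pentafluorophenyl member. On the left it sits on the cationic carbon, next to C3 and C5, with C1 and C9 one atom beyond those. On the right it sits on that same carbon, now a ring atom, double-bonded to C5 and next to the cationic C3.

Lower means more negative or less positive, and a lower member is named only where the two differ by more than 1.0 kcal/mol; both reaction energies are defined alike: the difference between the reactant and the product, each at its lowest located minimum, with the left-hand side subtracted; the reaction energies compared come from the single level B3LYP-D3(BJ)/def2-SVP, for the gas phase; the four numbers rest on the structures optimised at B3LYP-D3(BJ)/def2-SVP, on which the harmonic frequencies are computed at the same level; each free energy is that of ideal gases at 1 atm and 298.15 K.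

In electronic energy the 3-furyl member shows a reaction energy of -7.4 kcal/mol, the pentafluorophenyl member one of -15.1 kcal/mol; the two differ by 7.7 kcal/mol, with the pentafluorophenyl member the lower.

Taken in free energy, the reaction energy is -6.9 kcal/mol in the 3-furyl member's case and -14.5 kcal/mol in the pentafluorophenyl member's; the two differ by 7.6 kcal/mol, with the pentafluorophenyl member the lower.

The difference, the pentafluorophenyl member's reaction energy less the 3-furyl member's, is what a formal exchange would cost or give: the pentafluorophenyl member's reaction forwards together with the 3-furyl member's backwards.

The shifts from electronic energy to free energy are +0.5 kcal/mol (the 3-furyl member) and +0.6 kcal/mol (the pentafluorophenyl member); the difference was -7.7 kcal/mol and becomes -7.6 kcal/mol: a change of 0.1 kcal/mol.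

The count for this class covers 46 pairs built from 33 reactions: a reaction energy shifts by 1.1 kcal/mol in the median, a difference by 0.5 kcal/mol (sizes only); eight in ten differences change by 1.1 kcal/mol at most; 44 pairs can be ranked in electronic energy, and in free energy the ranking is unchanged in 43, reversed in none and lost, as too close, in 1; the pairs counted for the class include this pair.

On a further pair from this class, take the difference as it stands in electronic energy and use that value in free energy: eight pairs out of ten stay within 1.1 kcal/mol; the ranking is kept in 43 of 44 ranked pairs; a difference changes by 0.5 kcal/mol in the median, a reaction energy on its own shifts by 1.1 kcal/mol: at least twice as much; the 1.1 kcal/mol reflects how the differences scatter, not how accurate the harmonic treatment is.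

Held against that rule, this pair's difference changes by 0.1 kcal/mol, within the rule's 1.1 kcal/mol; and the pentafluorophenyl member keeps the lower reaction energy from electronic energy to free energy.

How often such an estimate holds was counted on some computed cases of the class; for further cases it may hold less often.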